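Student: What happens, bond by bond, when `C=NCN` gives up dihydrogen, and how high is the climb?

Let us begin with what the drawing shows. With labels the reactant is `N[CH2:3][N:4]=[CH2:5]`. C3 is a saturated carbon that carries an amino group, the hydrogen H3 and a single bond to N4. N4 is doubly bonded to C5, a terminal carbon that carries H5. The products are `[CH-:5]=[N+:4]=[CH:3]N` and `[H][H]`. In the organic product N4 bears a formal positive charge and C5 a formal negative charge, and N4 is drawn with a double bond to each carbon neighbour. Three bonds change as drawn. C3-H3 breaks. C5-H5 breaks. H5-H3 forms. The reacting atoms C3, N4, C5, H5 and H3 make up a ring of five atoms at the transition state.

What would one expect from the structures alone? The forecaster reasoned that the amino group on C3 could push its lone pair toward C3, so that H3 would leave with hydride character. It reasoned that C5 ends as the carbanion, so that H5 would leave with proton character. The forecaster pictured the hydride-like H3 swinging toward H5 and pulling it off, so H5-H3 should be built before C5-H5 is severed. The forecaster judged that the products would lie high above the reactant, and it expected a late transition state on that ground. It also expected one smooth passage over one saddle. For the height, the forecaster thought that an uncatalysed loss of dihydrogen with two strong bonds to hydrogen to be cut would be very costly, and it expected the amino group to trim only a small part of that cost.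

Now we walk along the path, and two conventions come in here. On the energies, barriers are counted from the minimum at the reactant end of the path; unless something else is named they are given in electronic energy, in the gas phase, at B3LYP-D3(BJ)/def2-SVP. On the bonds, the bond orders are of Wiberg's kind, in the IAO basis.

Look at the two hydrogens and their carbons on the way up: at 25% of the stretch of the path in which the bonds change the electronic energy at B3LYP-D3(BJ)/def2-SVP in the gas phase is 51.5 kcal/mol above the minimum at the reactant end of the path, with H5-H3 at 1.18 Å (bond order 0.26), C5-H5 at 1.35 Å (0.68), C3-H3 at 1.61 Å (0.56).

Where is the top of the path? The calculation places it so: the transition state comes at 48% of the stretch of the path in which the bonds change. At that top, at the transition state, C5-H5 and H5-H3 are about equally far along. The thing to look at next is the distance between the two hydrogens, and how each of them still stands to its carbon, just beyond the top: at 51% of the stretch of the path in which the bonds change the electronic energy at B3LYP-D3(BJ)/def2-SVP in the gas phase is 62.3 kcal/mol above the minimum at the reactant end of the path, with H5-H3 at 0.89 Å (bond order 0.67), C5-H5 at 1.66 Å (0.30), C3-H3 at 1.92 Å (0.20).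

On where the saddle lies in the course of the bond changes, the blind forecast that the transition state would be late holds: judged by how far the bond changes have come, the transition state is late. On the sequence of the bonds, the forecast that H5-H3 would change before C5-H5 along the path stays open: the calculation does not settle it. On the form of the passage, the forecast that the path would run in one stage holds: the path has a single stage.

How high is the climb, then? For the path itself the calculation gives a barrier of 62.4 kcal/mol in electronic energy above the minimum at the reactant end of the path at B3LYP-D3(BJ)/def2-SVP in the gas phase. On the same geometries the calculation also gives a barrier of 70.9 kcal/mol in electronic energy above the minimum at the reactant end of the path at ωB97M-V/def2-TZVP//B3LYP-D3(BJ)/def2-SVP in the gas phase. As for the height, the blind forecast of 74.0 kcal/mol for the barrier in electronic energy above the minimum at the reactant end of the path at B3LYP-D3(BJ)/def2-SVP in the gas phase came out 11.6 kcal/mol too high.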